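How far along its path does the saddle point of the step `C[C:6]1=[C:7](c2ccoc2)[CH2:8][S:1](=O)(=O)[CH2:4]1>>C[C:6]([C:7](c1ccoc1)=[CH2:8])=[CH2:4].O=[S:1]=O` lie, and where does that place the step among others of its class?

The bonds that have to change are these: C8-S1 and C4-S1 break, and they are the two links that hold S1 in the ring. No bond forms between atoms that were apart. Within the four carbons C8, C7, C6 and C4, C8-C7 rises to a double bond, C6-C4 rises to a double bond, and C7-C6 drops to a single bond.

The step drawn here, read from left to right, is a cheletropic loss of sulfur dioxide from a 3-sulfolene to a diene.

The reactant `C[C:6]1=[C:7](c2ccoc2)[CH2:8][S:1](=O)(=O)[CH2:4]1` is a ring of five atoms: S1, C4, C6, C7 and C8. S1 bears two oxygens, each drawn with a double bond, and both stay on S1 through the step. C6 and C7 are joined by the one carbon-carbon double bond of the ring. C4 and C8 are methylene carbons, each bonded to S1 on one side and to an alkene carbon on the other.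

The two sides of the ring differ as drawn. C6 carries a methyl group and stands next to C4. C7 carries a furan ring, joined through a carbon that has no bond to the ring oxygen, and stands next to C8. The two breaking bonds therefore have different neighbours: C4-S1 ends on the carbon next to the methyl-bearing C6, and C8-S1 ends on the carbon next to the furan-bearing C7.

The step takes one molecule to two. No bond of the furan ring or of the methyl group changes in the drawn reaction. The diene `[CH2:4]=[C:6](C)[C:7](=[CH2:8])c1ccoc1` is an open chain in which C4 and C8 are terminal methylene ends, each keeping its two hydrogens. In it C6 still bears the methyl group, C7 still bears the furan ring, and a single bond joins C6 and C7. The other product `O=[S:1]=O` is sulfur dioxide: S1 with its two oxygens, now bonded to no carbon.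

How far a bond has come means the share that it has made of its change in Wiberg bond order between the path's two ends; energies are electronic, at B3LYP-D3(BJ)/def2-SVP, in the gas phase, counted from the minimum at the reactant end of the path. This step's barrier is 21.8 kcal/mol and its reaction energy +1.4 kcal/mol. At the saddle point C8-S1 measures 2.11 Å (bond order 0.47) and C4-S1 measures 2.48 Å (bond order 0.27). There the two breaking bonds have come 53% of their way on the mean; in its class, 408 steps computed alike, the median is 54% and eight of ten lie between 50% and 58%: this step lies inside that span. These steps split at their median reaction energy, +1.1 kcal/mol: the half with the lower reaction energies has its saddle points at a median of 54%, the other half at 55%: within a point of each other: in this class the two halves do not part; this step is of the half with the higher reaction energies. Its class beside two others computed alike, in the order of their median reaction energies; each gives that median and the median of how far the bonds have come at the saddle points: a 1,3-dipolar cycloaddition of an azomethine imine to an alkene, 120 steps: -37.5 kcal/mol, 31%; a 4 pi electrocyclic ring closure of a pentadienyl cation, 43 steps: -19.5 kcal/mol, 29%; this step's class, 408 steps: +1.1 kcal/mol, 54%. In this step's class the bonds have come within 4 points of the class's median in eight of ten or more of the steps: so much to allow for on a next step of the class. On the same geometries the more reliable ωB97M-V/def2-TZVP gives this step a barrier of 36.1 kcal/mol and a reaction energy of +15.3 kcal/mol. At ωB97M-V/def2-TZVP the median reaction energy for this step's class would be about +14 kcal/mol in place of +1.1 kcal/mol.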